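`C1C[C:4](=[CH2:5])[C:7](=[CH2:8])C1.CC[CH:2]=[S:3]`

Methylene ends stand at C5 and C8 of the diene, and an ethyl group and a hydrogen stand on C2 of the thiocarbonyl compound, whose sulfur S3 carries no substituent. The step as drawn is `C1C[C:4](=[CH2:5])[C:7](=[CH2:8])C1.CC[CH:2]=[S:3]>>CC[C@@H:2]1[CH2:5][C:4]2=[C:7](CCC2)[CH2:8][S:3]1`. The step drawn here, read from left to right, is a hetero-Diels-Alder reaction of a diene with a thiocarbonyl compound.

The diene `[CH2:5]=[C:4]1CCC[C:7]1=[CH2:8]` is a cyclopentane ring with two exocyclic methylene groups on neighbouring ring carbons: C4 bears C5, C7 bears C8, and a single bond joins C4 to C7. Three ring methylene units complete the five-membered ring. The thiocarbonyl compound `CC[CH:2]=[S:3]` is a chain of three carbons that ends in the double bond C2-S3. The product `CC[C@@H:2]1[CH2:5][C:4]2=[C:7](CCC2)[CH2:8][S:3]1` has two rings: a six-membered ring with one sulfur in it shares the bond C4-C7 with the five-membered ring. Two new bonds form: C5-C2 joins carbon to carbon, and C8-S3 joins carbon to sulfur. C2-S3 drops to a single bond, C5-C4 drops to a single bond, C7-C8 drops to a single bond, and C4-C7 rises to a double bond. C2 is drawn as a stereocentre, carrying the ethyl group, a hydrogen, C5 and S3.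

The geometries come from B3LYP-D3(BJ)/def2-SVP and stay the same at both levels; all energies are electronic energies in the gas phase; a reaction energy is the difference between the separate, relaxed molecules of the two sides. This step's reaction energy reads -45.7 kcal/mol at B3LYP-D3(BJ)/def2-SVP and -47.3 kcal/mol at ωB97M-V/def2-TZVP: the reaction energy shifts by -1.6 kcal/mol. Over 160 counted steps of this class, the shift has a median of -3.8 kcal/mol, eight of ten from -5.9 kcal/mol to -1.6 kcal/mol; this step, one of those counted, lies at the upper end of that span. On a further step of the class, take 3.8 kcal/mol off its reaction energy at B3LYP-D3(BJ)/def2-SVP to estimate the one at ωB97M-V/def2-TZVP; 2.2 kcal/mol is the margin (how far that span reaches from its median); what the margin covers is the shift's spread among the counted steps, not the error of either level; the margin, 2.2 kcal/mol, is more than half of the median's 3.8 kcal/mol: the rule tells which way the reaction energy shifts rather than by how much. For this step the rule yields -45.7 kcal/mol less 3.8 kcal/mol, that is -49.5 kcal/mol, where ωB97M-V/def2-TZVP gives -47.3 kcal/mol; the two values lie 2.2 kcal/mol apart, inside the margin; without the median shift the two values lie 1.6 kcal/mol apart: on this step the rule widens the gap.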